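Look at what sits on the atoms that react in `C[CH:3]=[C:9]=O.CC(C)(C)C[CH:5]=[O:1]>>CC(C)(C)C[C@H:5]1[C@H:3](C)[C:9](=O)[O:1]1`. What stands on the left? `C[CH:3]=[C:9]=O` is a ketene: C3 carries a methyl group and one hydrogen and has a double bond to C9, and C9 has a second double bond, to an oxygen atom. `CC(C)(C)C[CH:5]=[O:1]` is an aldehyde: C5 carries one hydrogen and has a double bond to O1, and next to C5 stands a methylene group that bears a tert-butyl group. The step drawn here, read from left to right, is a [2+2] cycloaddition of a ketene with a carbonyl compound to a beta-lactone. And on the right? `C[C@@H:3]1[C:9](=O)[O:1][C@H:5]1CC(C)(C)C` is that beta-lactone, with a four-membered ring of C3, C5, O1 and C9. Which bonds are new? C3-C5 forms, between the two carbon atoms, and C9-O1 forms, between the ketene carbon and the aldehyde oxygen. What becomes of the two double bonds inside the ring? C3-C9 drops to a single bond, and C5-O1 drops to a single bond. What do you see at the ring atoms? C9 is a carbonyl carbon, with its oxygen outside the ring, and C3 and C5 are neighbouring stereocentres, each drawn with a fixed configuration.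

The energies are electronic, in the gas phase; reaction energies are differences between the separate, relaxed molecules of the two sides; both levels are run on one set of geometries, from B3LYP-D3(BJ)/def2-SVP. This step's reaction energy is -34.8 kcal/mol at B3LYP-D3(BJ)/def2-SVP and -28.3 kcal/mol at B3LYP-D3(BJ)/def2-TZVP, a shift of +6.5 kcal/mol. For this class (383 counted steps), the shift has a median of +6.3 kcal/mol, eight of ten from +5.4 kcal/mol to +7.4 kcal/mol; this step, one of those counted, lies inside that span. As to a further step of the class, its reaction energy at B3LYP-D3(BJ)/def2-SVP plus 6.3 kcal/mol stands for the one at B3LYP-D3(BJ)/def2-TZVP, with a margin of 1.1 kcal/mol, that span's farthest reach from its median; such a margin covers the move from one level to the other and says nothing of the error left at the second. Worked on this step, -34.8 kcal/mol plus 6.3 kcal/mol makes -28.5 kcal/mol, where B3LYP-D3(BJ)/def2-TZVP gives -28.3 kcal/mol; the two values lie 0.2 kcal/mol apart, inside the margin.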